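What changes in this step, bond by bond, and how high is its barrier?

Let us begin with the groups as drawn in `CC/[CH:5]=[C:1](\C)[C:8](=[OH+])[CH:7]=[CH2:9]>>CC[C@@H:5]1[CH2:9][CH+:7][C:8](O)=[C:1]1C`. C5 is a carbon with one hydrogen and an ethyl group, joined by a double bond to C1. C1 bears a methyl group and is also joined to C8. C8 is the carbon of a protonated carbonyl group: its oxygen carries a hydrogen and the formal positive charge of the cation. On its other side C8 is joined to C7, a carbon with one hydrogen, and C7 is joined by a double bond to C9, a terminal methylene carbon. So C8 stands between two carbon-carbon double bonds. The methyl and ethyl groups sit on C1 and C5, and C7 and C9 carry hydrogen alone.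

The step drawn here, read from left to right, is a Nazarov cyclisation.

Take the five-carbon chain from C5 through C1, C8 and C7 to C9. Its two ends are the atoms that meet: C9-C5 forms in this step. C9-C7 drops to a single bond, and C1-C5 drops to a single bond. The product holds a five-membered ring of carbon atoms. In it, C5 bears hydrogen, the ethyl group, C1 and C9, and is drawn with a defined configuration. C9 is a ring methylene group. C7 bears one hydrogen and now the formal positive charge. C8 bears a hydroxyl group and shares the ring's one double bond with C1, which keeps its methyl group.

On geometries from B3LYP-D3(BJ)/def2-SVP throughout: electronic energies in the gas phase, with barriers from the reactant at its lowest located minimum.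

+0.1 kcal/mol: by so much this step's barrier moves from B3LYP-D3(BJ)/def2-SVP, 14.2 kcal/mol, to B3LYP-D3(BJ)/def2-TZVP, 14.3 kcal/mol.

In its class, 130 steps computed alike, the same change comes to -0.4 kcal/mol in the median and to between -1.5 kcal/mol and +0.2 kcal/mol in eight of ten: this step lies inside that span.

A small median move, -0.4 kcal/mol: what counts on a next step of this class computed alike is the allowance, 1.1 kcal/mol around the barrier at B3LYP-D3(BJ)/def2-SVP with the median added: it held in eight of ten or more of these steps.

For this step too the sum came within the allowance: 13.8 kcal/mol, 0.5 kcal/mol from its barrier at B3LYP-D3(BJ)/def2-TZVP; with nothing added the two barriers lie 0.1 kcal/mol apart; this step is one of the 130 steps counted.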